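What is the barrier of the step `CO[C:8]([CH:1]=[CH2:3])=[CH2:2].FC(F)[CH:9]=[O:7]>>CO[C:8]1=[CH:1][CH2:3][O:7][C@@H:9](C(F)F)[CH2:2]1`, and how does its value depend on the kind of energy and on the starting point of the count?

A methoxy group stands on C8, an inner carbon of the diene, whose two ends are the methylene carbons C2 and C3. A difluoromethyl group stands on C9, the aldehyde carbon, which carries a double bond to O7. Two bonds form, C2-C9 and C3-O7. C8-C1 rises to a double bond. C2-C8, C1-C3 and C9-O7 each drop to a single bond. The product ring holds six atoms. The step drawn here, read from left to right, is a hetero-Diels-Alder reaction of a diene with a heterodienophile.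

From the structures one would expect the methoxy group on C8 to donate electron density into the diene and to make C2 its most nucleophilic carbon. The difluoromethyl group on C9 should pull density away from the carbonyl carbon and should lower the acceptor orbital. The forecaster reasoned that pairing C2 with C9 and C3 with O7 would keep the barrier down for a carbonyl group, which it thought a reluctant dienophile. The forecaster reasoned that two pi bonds would go for two sigma bonds and that one of these would be a strong carbon-oxygen bond. It argued that the strong carbonyl pi bond would leave the reaction less exothermic than an all-carbon cycloaddition.

What follows is electronic energy at ωB97M-V/def2-TZVP on geometries from B3LYP-D3(BJ)/def2-SVP in the gas phase, with each barrier counted from the separated molecules, wherever nothing else is named. On that footing the calculation gives a barrier of 15.7 kcal/mol at ωB97M-V/def2-TZVP//B3LYP-D3(BJ)/def2-SVP in the gas phase, in electronic energy, above the separated molecules. The blind forecast of 17.0 kcal/mol for the barrier in electronic energy above the separated molecules at ωB97M-V/def2-TZVP//B3LYP-D3(BJ)/def2-SVP in the gas phase proved 1.3 kcal/mol too high, which counts as a hit.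

The same saddle point can be quoted in other kinds of energy. The first rung of the ladder is a barrier of 17.7 kcal/mol at ωB97M-V/def2-TZVP//B3LYP-D3(BJ)/def2-SVP in the gas phase, in electronic energy with zero-point energy, above the separated molecules. The next rung is a barrier of 16.8 kcal/mol at ωB97M-V/def2-TZVP//B3LYP-D3(BJ)/def2-SVP in the gas phase, in enthalpy, above the separated molecules. Then comes a barrier of 31.4 kcal/mol at ωB97M-V/def2-TZVP//B3LYP-D3(BJ)/def2-SVP in the gas phase, in free energy (harmonic, 1 atm), above the separated molecules. The treatment of low modes after Grimme gives each vibration an entropy between that of a harmonic oscillator and that of a free rotor, closer to the rotor the softer the vibration, while zero-point energy and enthalpy stay harmonic. This treatment yields a barrier of 31.7 kcal/mol at ωB97M-V/def2-TZVP//B3LYP-D3(BJ)/def2-SVP in the gas phase, in free energy (low modes after Grimme, 1 atm), above the separated molecules. A change of standard state brings a barrier of 29.5 kcal/mol at ωB97M-V/def2-TZVP//B3LYP-D3(BJ)/def2-SVP in the gas phase, in free energy (harmonic, 1 M), above the separated molecules for the harmonic case and a barrier of 29.8 kcal/mol at ωB97M-V/def2-TZVP//B3LYP-D3(BJ)/def2-SVP in the gas phase, in free energy (low modes after Grimme, 1 M), above the separated molecules for the other.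

The count can also start from the complex that the two molecules form. From there the climb comes to a barrier of 18.6 kcal/mol at ωB97M-V/def2-TZVP//B3LYP-D3(BJ)/def2-SVP in the gas phase, in electronic energy, above the complex of the two partners. The same zero serves for a barrier of 21.7 kcal/mol at ωB97M-V/def2-TZVP//B3LYP-D3(BJ)/def2-SVP in the gas phase, in free energy (low modes after Grimme, 1 M), above the complex of the two partners. Counted from the complex of the two partners the barrier in electronic energy at B3LYP-D3(BJ)/def2-SVP in the gas phase is 5.6 kcal/mol higher than counted from the separated molecules. Keep basis-set superposition in mind: with a double-zeta basis, partners that sit close use each other's basis functions, so the complex and the saddle point both come out a few kcal/mol too low relative to the separated molecules.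

Now for where the step leads. The step shows a reaction energy of -25.5 kcal/mol at ωB97M-V/def2-TZVP//B3LYP-D3(BJ)/def2-SVP in the gas phase, in electronic energy, between the minima at the two ends of the path. The geometry method yields a reaction energy of -23.6 kcal/mol at B3LYP-D3(BJ)/def2-SVP in the gas phase, in electronic energy, between the minima at the two ends of the path. The two sides have a reaction energy of -34.4 kcal/mol at ωB97M-V/def2-TZVP//B3LYP-D3(BJ)/def2-SVP in the gas phase, in electronic energy, between the separate, relaxed molecules of the two sides. The blind forecast of -27.0 kcal/mol for the reaction energy in electronic energy between the separate, relaxed molecules of the two sides at ωB97M-V/def2-TZVP//B3LYP-D3(BJ)/def2-SVP in the gas phase proved 7.4 kcal/mol too high.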